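In `CCC(=O)[C:1]1=[C:9](OC)[CH2:8][S:3](=O)(=O)[CH2:4]1>>CCC(=O)[C:1]([C:9](OC)=[CH2:8])=[CH2:4].O=[S:3]=O`, the sulfur S3 on the left carries two oxygens, and its two ring neighbours are the methylene carbons C8 and C4. The step drawn here, read from left to right, is a cheletropic loss of sulfur dioxide from a 3-sulfolene to a diene.

C8 is bonded to C9, which carries a methoxy group, and C4 is bonded to C1, which carries the carbonyl carbon of an ethyl ketone. C1 and C9 are joined by a double bond. The ring of the reactant `CCC(=O)[C:1]1=[C:9](OC)[CH2:8][S:3](=O)(=O)[CH2:4]1` has five members: four carbons and one sulfur. On the right stand two separate molecules. One is the open-chain diene `[CH2:8]=[C:9](OC)[C:1](=[CH2:4])C(=O)CC`, which holds no sulfur; the other is sulfur dioxide, `O=[S:3]=O`, made up of S3 and its two oxygens. Two bonds break: C8-S3 and C4-S3. The right side has no bond between atoms that were unconnected on the left. The three carbon-carbon links of the chain C8, C9, C1, C4 are redrawn: C8-C9 rises to a double bond, C1-C4 rises to a double bond, and C9-C1 drops to a single bond. C8 and C4 are the two methylene ends of the diene.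

The comparison is of electronic energies in the gas phase; a reaction energy is the difference between the separate, relaxed molecules of the two sides; the two levels differ in how the energy is computed, not in the structures: the geometries are those of B3LYP-D3(BJ)/def2-SVP. The reaction energy of this step is 10.2 kcal/mol at B3LYP-D3(BJ)/def2-SVP, 18.0 kcal/mol at ωB97M-V/def2-TZVP: a shift of +7.8 kcal/mol. Within the class, over 493 counted steps, the median shift is +8.8 kcal/mol, with eight of ten between +7.6 kcal/mol and +10.1 kcal/mol; this step is among those counted and lies inside that span. On a further step of the class, the class's rule gives that step's reaction energy at ωB97M-V/def2-TZVP as the one at B3LYP-D3(BJ)/def2-SVP plus 8.8 kcal/mol; 1.3 kcal/mol is the margin (how far that span reaches from its median); the margin tells how well the one level can stand in for the other in this class, not how accurate either is. On this step: 10.2 kcal/mol plus 8.8 kcal/mol gives 19.0 kcal/mol; the value computed at ωB97M-V/def2-TZVP is 18.0 kcal/mol, 1.0 kcal/mol away, inside the margin.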